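A: In `O=[C:1]1[CH2:2][C@@:4](C2CCCC2)(C(F)(F)F)[O:6]1>>O=[C:1]=[CH2:2].FC(F)(F)[C:4](C1CCCC1)=[O:6]`, C4 carries a cyclopentyl group and a trifluoromethyl group, and its other two bonds go to O6 and C2.

B: And what stands next to C4?

A: C2 is a methylene carbon, with its two hydrogens, and it links C4 to C1. C1 is the carbonyl carbon of a lactone, and its single bond to O6 closes the ring.

B: What size is that ring?

A: Four atoms: C1, C2, C4 and O6. The reactant `O=[C:1]1[CH2:2][C@@:4](C2CCCC2)(C(F)(F)F)[O:6]1` is a four-membered lactone with a stereocentre at C4.

B: Which ring bonds have to go to reach the two products?

A: C2-C4 breaks and O6-C1 breaks. These two bonds lie opposite each other in the ring and share no atom.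

B: And the two ring bonds that remain?

A: C2-C1 rises to a double bond, and C4-O6 rises to a double bond.

B: What does each fragment carry away?

A: C1 and C2 leave as ketene, `[CH2:2]=[C:1]=O`. C1 keeps its carbonyl oxygen and ends with two double bonds, one to that oxygen and one to C2, and C2 keeps its two hydrogens. C4 and O6 leave as the ketone `[O:6]=[C:4](C1CCCC1)C(F)(F)F`, with the cyclopentyl and trifluoromethyl groups on C4.

B: So C4 starts with four different neighbours and ends with three?

A: Yes, O6 and the two groups, and the stereocentre is gone. O6 starts between two carbons and ends bonded to C4 alone.

B: Does anything change outside the lactone ring?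

A: The cyclopentyl ring and the trifluoromethyl group keep all their bonds, and so does the carbonyl oxygen on C1. The bonds that change all belong to the four-membered ring.

B: How high is the pass between the lactone and its two fragments?

A: Each number in a solvent rests on single points at the gas-phase geometries, in electronic energy at B3LYP-D3(BJ)/def2-SVP, and is set against the gas phase; the barrier is counted from the minimum at the reactant end of the path; up to 0.5 kcal/mol counts as about the same. The calculation finds a barrier of 54.3 kcal/mol in the gas phase.

B: For acetonitrile, the conductor-like model raises the barrier by 1.3 kcal/mol; SMD raises it by 1.8 kcal/mol.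

A: For toluene, the conductor-like model raises the barrier by 0.7 kcal/mol; SMD raises it by 1.0 kcal/mol.

B: In the conductor-like model the barrier comes out 0.6 kcal/mol higher in acetonitrile than in toluene.

A: The charges are IAO charges.

B: The labelled atoms are C1, C2, C4 and O6 of the four-membered ring, and at them C2-C4 and O6-C1 break and C2-C1 and C4-O6 rise to double bonds.

A: The labelled atoms bear 0.37 e more charge, whatever its sign, at the transition state than at the reactant end of the path. Of every 100 steps computed alike whose labelled atoms bear over 0.10 e more charge, signs aside, at the transition state, acetonitrile in the conductor-like model lowers the barrier in 73, leaves it about the same in 20 and raises it in 7: this step is one of the 7 with the higher barrier; in SMD acetonitrile raises this step's barrier.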